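I start at the reactant end of the path, with the two molecules as drawn: `c1ccc([N:1]=[C:3]=[N:5]c2ccccn2)nc1.[O:6]=[CH:10][OH:8]>>c1ccc([NH:1]/[C:3](=[N:5]/c2ccccn2)[O:6][CH:10]=[O:8])nc1`. I read the left side. N1, C3 and N5 form a chain, and C3 holds a double bond to each nitrogen. N1 and N5 each carry a pyridine ring, joined through the ring carbon next to the ring nitrogen. The other molecule is the acid. C10 holds O6 by a double bond and O8 by a single bond, and H8 sits on O8.

Now the right side. The former H8 sits on N1. O6 is joined to both C3 and C10. O8 is joined to C10 alone. I count the changes and commit to them. Two bonds form: N1-H8 and C3-O6. One breaks: O8-H8. N1-C3 drops to a single bond. O6-C10 drops to a single bond. C10-O8 rises to a double bond. So the two oxygens of the acid trade roles.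

The step drawn here, read from left to right, is an addition of a carboxylic acid to a carbodiimide over a ring of six, giving the O-acylisourea.

I need a scale for the energies now. The setting, unless another is named: electronic energy, B3LYP-D3(BJ)/def2-SVP, the gas phase, with a barrier measured from the complex of the two partners. I also need a measure for the bonds. By bond order is meant the Wiberg bond order in the IAO basis.

My eye goes to N1-H8, C3-O6 and O8-H8. At 27% of the stretch of the path in which the bonds change, the electronic energy at B3LYP-D3(BJ)/def2-SVP in the gas phase is 8.2 kcal/mol above the complex of the two partners, with N1-H8 at 1.58 Å (bond order 0.19), C3-O6 at 2.27 Å (0.09), O8-H8 at 1.02 Å (0.65).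

Next I take H8, the one atom that changes partners. It starts on O8 and is drawn on N1. Do N1-H8 and O8-H8 change together, or one after the other? Along the path N1-H8 and O8-H8 change together. I note the overall shape as well: along the path the bonds change in one stage.

Where does the transition state lie? 49% of the stretch of the path in which the bonds change lies before the transition state. I want the second measure too. The three forming and breaking bonds have made 43% of their change in bond order at the transition state, on average: by that measure (under 40% early, over 60% late) it is central; where it lies on the way, in per cent of the stretch, is another measure.

C3-O6 is the bond that joins the two molecules. Which of the two new bonds has come further at the transition state? At the transition state, N1-H8 is further along than C3-O6.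

How high is the transition state? The calculation finds a 14.4 kcal/mol barrier above the complex of the two partners, in electronic energy at B3LYP-D3(BJ)/def2-SVP in the gas phase. The same step carries a 17.3 kcal/mol barrier above the complex of the two partners, in electronic energy at ωB97M-V/def2-TZVP//B3LYP-D3(BJ)/def2-SVP in the gas phase.

I move to the far side of the transition state and look at the same three bonds, with C3-O6 and O8-H8 in view. At 74% of the stretch of the path in which the bonds change, the electronic energy at B3LYP-D3(BJ)/def2-SVP in the gas phase is 6.4 kcal/mol above the complex of the two partners, with N1-H8 at 1.04 Å (bond order 0.73), C3-O6 at 1.75 Å (0.59), O8-H8 at 1.59 Å (0.13). The point at 74% of that stretch is not the path's end: its energy stands 14.2 kcal/mol above the minimum at the product end of the path. The calculation arrives at a reaction energy that comes to -7.8 kcal/mol between the minima at the two ends of the path, in electronic energy at B3LYP-D3(BJ)/def2-SVP in the gas phase.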